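`CC[B:5](CC)[CH2:9]/[CH:7]=[CH:1]/OC(F)(F)F>>CC[B:5](CC)[C@@H:1](OC(F)(F)F)[CH:7]=[CH2:9]`

`CC[B:5](CC)[CH2:9]/[CH:7]=[CH:1]/Cl>>CC[B:5](CC)[C@H:1](Cl)[CH:7]=[CH2:9]`

As drawn, from left to right, either reaction is a 1,3-borotropic shift of an allylboron compound.

The single change between the two structures is the group on C1: the trifluoromethoxy member carries a trifluoromethoxy group there, attached through its oxygen, and the chloro member carries a chlorine atom. All the other atoms are shared. Each reactant has a boron atom, B5, bearing two ethyl groups and attached to C9, the methylene end of a three-carbon chain. C9 is joined to C7 by a single bond, and C7 is joined to C1 by a double bond. C1 bears one hydrogen and the varied group. In both reactions B5-C9 breaks and B5-C1 forms, so the boron ends up at the other end of the chain. C7-C1 drops to a single bond, and C9-C7 rises to a double bond. The varied group sits directly on C1, an atom that gains a bond to boron, and its own bond to C1 stays in place. In each product, C1 is a stereocentre carrying B5, one hydrogen, the varied group and a vinyl group made of C7 and C9. The two ethyl groups stay on boron.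

Gaps of 1.0 kcal/mol or less are left uncalled; for either member a barrier is the height above the reactant at its lowest located minimum; the numbers compared are barriers at B3LYP-D3(BJ)/def2-SVP in the gas phase; both kinds of energy are computed on one set of geometries, optimised at B3LYP-D3(BJ)/def2-SVP, with the harmonic frequencies from there; a free energy here means 298.15 K and an ideal gas at 1 atm for every molecule.

In electronic energy the barrier is 14.5 kcal/mol for the trifluoromethoxy member and 15.1 kcal/mol for the chloro member; the gap, 0.6 kcal/mol, is too close to call.

The trifluoromethoxy member's barrier stands at 17.4 kcal/mol and the chloro member's at 19.0 kcal/mol in free energy: the two lie 1.6 kcal/mol apart, and the trifluoromethoxy member has the lower barrier.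

Between electronic energy and free energy the two barriers move by +2.9 kcal/mol (the trifluoromethoxy member) and +3.9 kcal/mol (the chloro member); with its sign, as the chloro member's barrier less the trifluoromethoxy member's, the gap reads +0.6 kcal/mol and then +1.6 kcal/mol: a move of 1.0 kcal/mol.

Across 90 counted pairs of 91 reactions in this class, by size, the median move is 2.5 kcal/mol for a barrier and 0.6 kcal/mol for a gap, and eight gaps of ten move by 1.0 kcal/mol or less; the order that is called in electronic energy, in 56 pairs, stands in free energy in 52, is turned round in none and is too close to call in 4; the count takes in this pair too.

For a further pair of this class, the gap in free energy is estimated as the gap in electronic energy, plus or minus 1.0 kcal/mol in eight cases of ten; against a gap's 0.6 kcal/mol, a barrier's own median move is 2.5 kcal/mol: twice as much or more; these numbers leave aside how near the harmonic treatment comes to the truth.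

The gap of this pair moves by 1.0 kcal/mol, which lies within the 1.0 kcal/mol that covers eight cases of ten; too close to call in electronic energy, the pair's order is called in free energy: the trifluoromethoxy member has the lower barrier.

How often such an estimate holds was counted on some computed cases of the class; for further cases it may hold less often.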